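`C1[C@@H]2[C@H]1[CH2:1][C@@H:5]2[OH:6]`

The ring of four reacting atoms at the saddle point runs C1, C5, O6, H6 and back to C1, in this reaction: `C1[C@@H]2[C@H]1[CH2:1][C@@H:5]2[OH:6]>>C1[C@@H]([CH:5]=[O:6])[C@H]1[CH3:1]`. Sorted by what happens to the bonds, this step stands with steps that start from one molecule, from two public data sets, recomputed at one level, in which likewise a carbon-hydrogen bond forms, a carbon-carbon bond breaks, a hydrogen-oxygen bond breaks and a carbon-oxygen single bond becomes a double bond. The class takes in which changing bonds share an atom and leaves out all else in a structure; in size the members go up to 10 non-hydrogen atoms. The reactant `[OH:6][C@H:5]1[CH2:1][C@H]2C[C@H]21` is a neutral bicyclic alcohol with five ring carbons: a three-membered ring and a four-membered ring share one carbon-carbon bond. Each carbon of that shared bond bears one hydrogen. The third carbon of the three-membered ring is a methylene carbon. The four-membered ring has two further carbons, C1 and C5, bonded to each other. C1 is a methylene carbon, bonded on its other side to one carbon of the shared bond. C5 is bonded on its other side to the second carbon of the shared bond, and it bears one hydrogen and the hydroxyl group, O6 with H6. No other reagent takes part. The O6-H6 bond breaks and the C1-H6 bond forms, which places the hydroxyl hydrogen on C1. The C5-C1 bond breaks, and the four-membered ring opens there. The O6-C5 bond rises to a double bond. New in the product `[CH3:1][C@H]1C[C@H]1[CH:5]=[O:6]` are a methyl group, C1 with its three hydrogens, and an aldehyde group, C5 with one hydrogen and O6, on neighbouring carbons of the three-membered ring. Both barriers count from the minimum at the reactant end of the path, at B3LYP-D3(BJ)/def2-SVP, with geometries and harmonic frequencies of that level, as an ideal gas at 298.15 K and 1 atm; in this class one molecule passes through the saddle point. From electronic to Gibbs free energy a barrier adds three changes: zero-point energy, thermal enthalpy, and entropy times minus the temperature. In electronic energy the barrier is 72.9 kcal/mol, in free energy 68.4 kcal/mol: this step's correction comes to -4.5 kcal/mol. Four in five of 191 counted steps of the class show a correction from -6.4 kcal/mol to -3.9 kcal/mol, median -5.2 kcal/mol; this step's correction lies inside that range. The rule to carry over: electronic barrier less 5.2 kcal/mol gives the barrier in free energy, within 1.3 kcal/mol for at least four in five counted steps. On this step the rule predicts 67.7 kcal/mol, the calculation finds 68.4 kcal/mol, 0.7 kcal/mol away, inside the margin.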